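`[CH3:6][OH:8].N#Cc1ccc(C[CH:2]=[O:9])cc1>>[CH2:6]=[O:8].N#Cc1ccc(C[CH2:2][OH:9])cc1`

`[CH3:6][OH:8].COc1cccc(C[CH:2]=[O:9])c1>>[CH2:6]=[O:8].COc1cccc(C[CH2:2][OH:9])c1`

As drawn, from left to right, either reaction is an uncatalysed transfer of two hydrogens from an alcohol to a carbonyl group.

One change separates the two drawings, and it sits on the benzene ring of the aldehyde. In the 4-cyanophenyl member the ring carries a cyano group, on the carbon opposite the ring carbon that holds the methylene. In the 3-methoxyphenyl member it carries a methoxy group, on a ring carbon separated from that same position by one ring atom. The rest of the drawing is identical. The alcohol in both is methanol: C6 bonded to O8, H6 and two unnamed hydrogens, with H8 on O8. In the aldehyde, C2 is double-bonded to O9 and joined on its other side to a methylene that links it to the ring. H6 goes from carbon to carbon: H6-C6 breaks and H6-C2 forms. H8 goes from oxygen to oxygen: O8-H8 breaks and H8-O9 forms. C6-O8 rises to a double bond and C2-O9 drops to a single bond. The changed group stands on no reacting atom and on no neighbour of one: the methylene and ring atoms lie between it and C2. Products: formaldehyde from methanol, and from each aldehyde a primary alcohol that keeps its ring and substituent.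

Which barrier is the lower is said only for gaps over 1.0 kcal/mol; one set of geometries, from B3LYP-D3(BJ)/def2-SVP, serves both levels; for either member a barrier is the height above the separated molecules; all barriers here are electronic energies in the gas phase.

At B3LYP-D3(BJ)/def2-SVP, the 4-cyanophenyl member has a barrier of 19.7 kcal/mol and the 3-methoxyphenyl member one of 21.3 kcal/mol; the 4-cyanophenyl member's is the lower by 1.6 kcal/mol.

The barriers at B3LYP-D3(BJ)/def2-TZVP are 25.4 kcal/mol for the 4-cyanophenyl member and 26.2 kcal/mol for the 3-methoxyphenyl member: the two lie 0.8 kcal/mol apart, too close to call.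

The 4-cyanophenyl member's barrier moves by +5.7 kcal/mol from B3LYP-D3(BJ)/def2-SVP to B3LYP-D3(BJ)/def2-TZVP, the 3-methoxyphenyl member's by +4.9 kcal/mol; the gap, the 3-methoxyphenyl member's barrier less the 4-cyanophenyl member's, goes from +1.6 kcal/mol to +0.8 kcal/mol: a move of 0.8 kcal/mol.

For the 250 pairs counted in this class, which 226 reactions make up, a single barrier moves by a median of 5.5 kcal/mol, the gap of a pair by a median of 0.4 kcal/mol, signs left aside; eight of ten gaps stay within 0.8 kcal/mol; 136 of the pairs have a gap that is called at B3LYP-D3(BJ)/def2-SVP: at B3LYP-D3(BJ)/def2-TZVP the order is kept in 104 of these, turned round in none and too close to call in 32; this pair is among those counted.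

Turning to a further pair of the class, carry the gap over from B3LYP-D3(BJ)/def2-SVP to B3LYP-D3(BJ)/def2-TZVP unchanged and allow 0.8 kcal/mol, which covers eight cases of ten; a single barrier is another matter: its median move, 5.5 kcal/mol, is at least twice the gap's, 0.4 kcal/mol; what is counted is what the change of level does to a pair's gap, not the error of either level.

For this pair the gap's move is 0.8 kcal/mol: within the 0.8 kcal/mol that covers eight cases of ten; and the order that is called at B3LYP-D3(BJ)/def2-SVP cannot be called at B3LYP-D3(BJ)/def2-TZVP.

How often such an estimate holds was counted on some computed cases of the class; for further cases it may hold less often.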